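Notes to self, one step: `CCc1ccc([C:5]2=[CH:9][C:8](=[O:7])[C:6](=[O:1])[O:3]2)cc1>>CCc1ccc([C:5]([CH:9]=[C:8]=[O:7])=[O:3])cc1.[C-:6]#[O+:1]`.

The forecaster thought straight away of the two neighbouring carbonyl groups in the ring. The forecaster pictured C6 leaving with its own oxygen O1 as carbon monoxide.

As drawn, from left to right, this step is a loss of carbon monoxide from a furan-2,3-dione to an alpha-oxoketene.

As drawn, the five-membered ring holds O3, C5, C9, C8 and C6, and the ethylphenyl group sits on C5. Two bonds break, O3-C6 and C6-C8, and both run to C6. C6-O1 rises to a triple bond, O3-C5 rises to a double bond, C9-C5 drops to a single bond and C8-C9 rises to a double bond, so the ring opens to a chain.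

The forecaster reasoned that both bonds to C6 should be weak for their type. It expected O3-C6 to be the further stretched of the two, since the lone pair on O3 should push toward C5 with help from the aryl ring. It expected C6-C8 to stay held by the two adjacent carbonyl groups until the carbon monoxide had nearly formed. The forecaster reasoned that a good leaving fragment and a conjugated product should ease the barrier. The forecaster pictured both bonds stretched at the transition state and neither one broken. The forecaster concluded that a transition state with the ketene and the carbon monoxide only partly developed would be central.

Energies next. Barriers are counted from the reactant at its lowest located minimum; unless something else is named they are given in electronic energy, in the gas phase, at ωB97M-V/def2-TZVP//B3LYP-D3(BJ)/def2-SVP. For this step the calculation gives a barrier in electronic energy above the reactant at its lowest located minimum at ωB97M-V/def2-TZVP//B3LYP-D3(BJ)/def2-SVP in the gas phase that comes to 28.5 kcal/mol. The blind forecast of 32.0 kcal/mol for the barrier in electronic energy above the reactant at its lowest located minimum at ωB97M-V/def2-TZVP//B3LYP-D3(BJ)/def2-SVP in the gas phase was 3.5 kcal/mol too high. The overall balance of the step is a reaction energy in electronic energy between the separate, relaxed molecules of the two sides at ωB97M-V/def2-TZVP//B3LYP-D3(BJ)/def2-SVP in the gas phase that comes to 14.8 kcal/mol.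

Now the saddle point itself, which has a single imaginary frequency of 253i cm-1. The path runs in one stage.

Take the oxygen side of C6. The reactant has O3-C6 measuring 1.39 Å at the reactant end of the path, and the optimised saddle point has O3-C6 measuring 2.07 Å at the transition state. The forecast of 1.95 Å for O3-C6 was 0.12 Å too short, which counts as a hit.

The carbon side comes next, with C6-C8 measuring 1.56 Å at the reactant end of the path and then C6-C8 measuring 2.09 Å at the transition state. The forecast of 1.80 Å for C6-C8 was 0.29 Å too short.

As for the motion across the saddle point, O3-C6 makes up 35% of the stretching of the two breaking bonds in the imaginary mode, and C6-C8 makes up 65% of the stretching of the two breaking bonds in the imaginary mode.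

Charges and bond orders need a definition. The bond orders are of Wiberg's kind, in the IAO basis and the charges are IAO charges, at B3LYP-D3(BJ)/def2-SVP. The departing carbon carries C6 with a charge of 0.47 e at the reactant end of the path, and at the saddle point it carries C6 with a charge of 0.27 e at the transition state. Its neighbour in the ring shows C8 with a charge of 0.29 e at the reactant end of the path and then C8 with a charge of 0.43 e at the transition state. The ring oxygen shows O3 with a charge of -0.32 e at the reactant end of the path and then O3 with a charge of -0.42 e at the transition state.

On to the bonds at the saddle point. The departing unit shows C6-O1 with a bond order of 2.39, and the ketene end shows C8-O7 with a bond order of 1.95 and C8-C9 with a bond order of 1.46. Around C5 the structure has O3-C5 with a bond order of 1.55 and C9-C5 with a bond order of 1.19. The two ring bonds to C6 show O3-C6 with a bond order of 0.25 and C6-C8 with a bond order of 0.35. The bond order of C6-C8 at the transition state, 0.35, is larger than that of O3-C6, 0.25.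

How far have these two come? O3-C6 stands at 76% of its change in bond order at the transition state, and C6-C8 stands at 60% of its change in bond order. Along the path C6-C8 lags behind O3-C6. On average the two breaking bonds stand at 68% of their change in bond order at the transition state. The blind forecast that the transition state would be central does not hold: this is a late transition state.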